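`Clc1ccc([C:5]#[N+:1][S-:4])cc1.C[C:8]#[CH:3]>>C[c:8]1[c:5](-c2ccc(Cl)cc2)[n:1][s:4][cH:3]1`

`Clc1ccc([C:5]#[N+:1][S-:4])cc1.CO[C:8]#[CH:3]>>CO[c:8]1[c:5](-c2ccc(Cl)cc2)[n:1][s:4][cH:3]1`

One class holds both reactions shown: taken from left to right as drawn, either one is a 1,3-dipolar cycloaddition of a nitrile sulfide to an alkyne.

Common to the methyl member and the methoxy member: the left-hand side holds two molecules, a nitrile sulfide and a terminal alkyne. In the nitrile sulfide, a para-chlorophenyl ring is attached to C5, C5 is triple-bonded to N1, and N1 is bonded to S4, with a formal plus charge on N1 and a formal minus charge on S4. In the alkyne, C3 carries a hydrogen and is triple-bonded to C8. The right-hand side is one molecule, built on a five-membered ring of three carbons, one nitrogen and one sulfur. Two bonds form in both members: C5-C8 and S4-C3. The ring runs C5, N1, S4, C3, C8 and back to C5, and N1 and S4 carry no formal charges there. As drawn, no bond breaks outright: C5-N1 and C8-C3 are triple bonds on the left-hand side and ring bonds on the right-hand side. The one changed group is the substituent on C8: a methyl group in the methyl member, a methoxy group, attached through its oxygen, in the methoxy member. On the left-hand side it sits on the alkyne carbon C8, and on the right-hand side on the ring carbon C8, between C5 and C3: on each side, directly on an atom whose bonds change.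

One definition serves both members: right-hand side less left-hand side, taken between the separate, relaxed molecules of the two sides; reaction energies are ranked with their signs, the more negative being the lower, and not ranked at 1.0 kcal/mol or less apart; what is compared throughout is the reaction energy at B3LYP-D3(BJ)/def2-SVP in the gas phase; structures are not part of the comparison: reactants and products are those of B3LYP-D3(BJ)/def2-SVP, and so are the harmonic frequencies; free energy is meant at 298.15 K, with each molecule as an ideal gas at 1 atm; where two molecules become one, the free motion of two is traded for vibration in one, and the entropy so lost puts the reaction energy in free energy above the electronic one.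

The methyl member's reaction energy in electronic energy amounts to -77.2 kcal/mol, the methoxy member's to -86.7 kcal/mol: a difference of 9.5 kcal/mol, and the methoxy member lies lower.

The reaction energies in free energy are -60.2 kcal/mol (the methyl member) and -68.9 kcal/mol (the methoxy member); the two differ by 8.7 kcal/mol, with the methoxy member the lower.

The methoxy member's reaction energy less the methyl member's equals the energy of an exchange on paper, in which the methoxy member's reaction runs forwards and the methyl member's backwards.

Between electronic energy and free energy the shifts in reaction energy are +17.0 kcal/mol for the methyl member, +17.8 kcal/mol for the methoxy member: the difference goes from -9.5 kcal/mol to -8.7 kcal/mol, a change of 0.8 kcal/mol.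

For 363 pairs from 281 reactions of the class, 0.3 kcal/mol is the median size of a difference's change, 16.9 kcal/mol that of a reaction energy's shift; in eight pairs out of ten the change is 0.8 kcal/mol or less; a lower member can be named in electronic energy in 186 pairs: in free energy the same member is lower in 170, the other in none, and the call is too close in 16; this pair is part of that count.

If the pair is a new one of this class, estimate the difference in free energy by the one in electronic energy; eight times out of ten the two lie within 0.8 kcal/mol; the ranking is kept in 170 of 186 ranked pairs; for a single reaction energy the median shift is 16.9 kcal/mol, two times the difference's 0.3 kcal/mol or more; the accuracy of the harmonic treatment is not what these counts test.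

The rule, applied to this pair, misses by 0.8 kcal/mol, within the 0.8 kcal/mol allowed; in electronic energy as in free energy, the lower reaction energy belongs to the methoxy member.

How often such an estimate holds was counted on some computed cases of the class; for further cases it may hold less often.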